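`CCO[C:9]1=[CH:1][CH:8]=[CH:4][C:2](C)(C)[S:7]1>>CCO[C:9](/[CH:1]=[CH:8]\[CH:4]=[C:2](C)C)=[S:7]`

`CCOC(=O)[C:9]1=[CH:1][CH:8]=[CH:4][C:2](C)(C)[S:7]1>>CCOC(=O)[C:9](/[CH:1]=[CH:8]\[CH:4]=[C:2](C)C)=[S:7]`

Taken from left to right as drawn, each of the two reactions is a six-electron ring opening of a 2H-thiopyran, in which the bond from sulfur to the saturated ring carbon breaks, to an open-chain thiocarbonyl compound with a cis middle double bond.

The single change between the two structures is the group on C9: an ethoxy group in the ethoxy member, an ethoxycarbonyl group in the ethoxycarbonyl member. On the left-hand side of each reaction stands a ring of six atoms, S7, C9, C1, C8, C4 and C2, with two methyl groups on the saturated carbon C2. On the right-hand side stands an open chain, with the thiocarbonyl sulfur S7 at one end and the carbon C2, bearing the two methyl groups, at the other. The same bonds change in both members. S7-C2 breaks, and the ring is gone. S7-C9 rises to a double bond. C2-C4 rises to a double bond. C8-C1 rises to a double bond, the cis one in the middle of the chain. C4-C8 drops to a single bond, and C1-C9 drops to a single bond. The changed group stands directly on C9 on both sides: on a ring carbon bonded to S7 on the left, on the thiocarbonyl carbon on the right. C9 is an atom whose own bonds change, and it is the neighbour of S7, one end of the broken bond.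

The four numbers rest on the structures optimised at B3LYP-D3(BJ)/def2-SVP; gas phase and electronic energy are common to the four reaction energies; right-hand side less left-hand side, taken between the reactant and the product, each at its lowest located minimum: that is either member's reaction energy; reaction energies are ranked with their signs, the more negative being the lower, and not ranked at 1.0 kcal/mol or less apart.

At B3LYP-D3(BJ)/def2-SVP the reaction energy of the ethoxy member is -1.3 kcal/mol and that of the ethoxycarbonyl member 16.7 kcal/mol: a difference of 18.0 kcal/mol, and the ethoxy member lies lower.

The ethoxy member's reaction energy at B3LYP-D3(BJ)/def2-TZVP amounts to -0.9 kcal/mol, the ethoxycarbonyl member's to 16.8 kcal/mol: a difference of 17.7 kcal/mol, and the ethoxy member lies lower.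

Run the ethoxycarbonyl member's reaction forwards and the ethoxy member's backwards, on paper: the energy of that exchange is the ethoxycarbonyl member's reaction energy less the ethoxy member's.

On going from B3LYP-D3(BJ)/def2-SVP to B3LYP-D3(BJ)/def2-TZVP the reaction energy of the ethoxy member shifts by +0.4 kcal/mol, the one of the ethoxycarbonyl member by +0.1 kcal/mol; that takes the difference from +18.0 kcal/mol to +17.7 kcal/mol: a change of 0.3 kcal/mol.

The count for this class covers 263 pairs built from 242 reactions: by size, reaction energies shift by 0.6 kcal/mol in the median and differences change by 0.4 kcal/mol; eight in ten differences change by no more than 0.7 kcal/mol; 222 pairs can be ranked at B3LYP-D3(BJ)/def2-SVP, and at B3LYP-D3(BJ)/def2-TZVP the ranking is unchanged in 216, reversed in none and lost, as too close, in 6; this pair was itself counted for the class.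

On a further pair from this class, take the difference at B3LYP-D3(BJ)/def2-TZVP to be its value at B3LYP-D3(BJ)/def2-SVP: within 0.7 kcal/mol of that value eight times out of ten; the ranking is kept in 216 of 222 ranked pairs; one reaction energy alone shifts by 0.6 kcal/mol in the median, more than the 0.4 kcal/mol of a difference but short of double; what is measured is the change of level, not the error of either level.

For this pair the rule is off by 0.3 kcal/mol, a miss within the 0.7 kcal/mol that covers eight pairs in ten; the ethoxy member stays the lower member, at B3LYP-D3(BJ)/def2-SVP and at B3LYP-D3(BJ)/def2-TZVP.

How often such an estimate holds was counted on some computed cases of the class; for further cases it may hold less often.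

With the geometries unchanged, a better level, ωB97M-V/def2-TZVP, gives reaction energies of +5.5 kcal/mol for the ethoxy member and +23.8 kcal/mol for the ethoxycarbonyl member. In electronic energy the step for the ethoxy member is therefore uphill, not downhill.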